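`C[C:8]1=[CH:5][CH:1]=[CH:9]C1.C[CH:4]=[O:7]`

Notes to self on a pair that differs in one group. Start with what the drawings show. The diene partner is a five-membered ring with two double bonds, and the group that varies sits directly on C8, one end of the diene: a methyl group in `C[C:8]1=[CH:5][CH:1]=[CH:9]C1`, a chlorine atom in `Cl[C:8]1=[CH:5][CH:1]=[CH:9]C1`. C8 is itself a reacting atom. The other diene end, C9, carries only hydrogen and sits beside the ring methylene. The other partner is the same aldehyde in both, `C[CH:4]=[O:7]`, with a methyl group on C4 and nothing on O7. The labelled reaction for the methyl member is `C[C:8]1=[CH:5][CH:1]=[CH:9]C1.C[CH:4]=[O:7]>>C[C@@:8]12C[C@@H:9]([CH:1]=[CH:5]1)[C@@H:4](C)[O:7]2`. Two bonds form: C9-C4 closes between carbons, and C8-O7 is the new bond at the substituted end. C4-O7, C5-C8 and C1-C9 drop to single bonds, C1-C5 rises to a double bond, and the reacting atoms make a ring of six at the endo transition state in each member. The product, `C[C@H]1O[C@@]2(C)C=C[C@@H]1C2` or `C[C@@H]1O[C@]2(Cl)C=C[C@H]1C2`, keeps the varied group on the bridgehead carbon next to oxygen.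

What would one expect with no numbers at hand? The forecaster reasoned that the diene hands electron density to the aldehyde. It reasoned that the carbon-carbon bond would form ahead of the carbon-oxygen bond, which would leave partial positive character on C8. A methyl group there was expected to enrich the diene and to steady that developing charge. The forecaster judged chlorine to be a net acceptor that would deplete the diene and would unsettle the same charge. The forecaster thought the two groups alike in size and expected the electronic difference to decide. It therefore expected the methyl member to have the lower barrier, by a moderate margin.

For the bookkeeping, energies are given in electronic energy at ωB97M-V/def2-TZVP//B3LYP-D3(BJ)/def2-SVP in the gas phase, unless something else is named, and a barrier is counted from the separated molecules. As to which member, the blind forecast that the methyl member would have the lower barrier holds: the barrier in electronic energy above the separated molecules at ωB97M-V/def2-TZVP//B3LYP-D3(BJ)/def2-SVP in the gas phase for the methyl member, 18.3 kcal/mol, is lower than that for the chloro member, 21.0 kcal/mol. On the size of the difference, the blind forecast of 2.5 kcal/mol for the gap by which the methyl member would lie below the other, both barriers taken in electronic energy above the separated molecules at ωB97M-V/def2-TZVP//B3LYP-D3(BJ)/def2-SVP in the gas phase, came out 0.2 kcal/mol too small, which counts as a hit. Going from one member to the other, the barrier in electronic energy above the separated molecules at ωB97M-V/def2-TZVP//B3LYP-D3(BJ)/def2-SVP in the gas phase of the chloro member lies 2.7 kcal/mol above that of the methyl member.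

Now the transition states, one bond at a time; the bond orders are of Wiberg's kind, in the IAO basis, at B3LYP-D3(BJ)/def2-SVP. The varied group stands on C8. The bond to ask about is C8-O7, set against its partner C9-C4. In the optimised structures, at the transition state of the methyl member, C9-C4 is further along than C8-O7, and at the transition state of the chloro member, C9-C4 is further along than C8-O7. Along the path, the transition state is central in both members. Side by side, the two members are about the same in the C9-C4 distance, the C8-O7 distance, the share of its change in bond order that C9-C4 has made and the share of its change in bond order that C8-O7 has made, all at the transition state. Where does the step end? The calculation finds that the reaction energy in electronic energy between the separate, relaxed molecules of the two sides at ωB97M-V/def2-TZVP//B3LYP-D3(BJ)/def2-SVP in the gas phase for the methyl member, -13.0 kcal/mol, and that for the chloro member, -12.3 kcal/mol, are about the same. One check at the geometry's own level: the barrier in electronic energy above the separated molecules at B3LYP-D3(BJ)/def2-SVP in the gas phase for the chloro member, 17.7 kcal/mol, is higher than that for the methyl member, 15.0 kcal/mol.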